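A: The forecaster's first thought came from this drawing: `CC[C:6]1=[C:8](Cl)[CH2:4][C:2](=[O:7])[CH2:5]1>>CC[C:6]([C:8](Cl)=[CH2:4])=[CH2:5].[C-:2]#[O+:7]`. It thought that C2 would leave the ring as carbon monoxide, with C4 and C5 ending as the methylene ends of a diene.

B: Give the step its name.

A: As drawn, from left to right, this step is a cheletropic loss of carbon monoxide from a cyclic ketone to a diene.

B: And what can be read off the drawing alone?

A: The ring has five atoms: C2, C4, C8, C6 and C5. C2 carries O7 as a carbonyl group, C8 carries the chlorine, and C6 carries the ethyl group. C4-C2 and C5-C2 break. C4-C8 and C6-C5 rise to double bonds, C2-O7 rises to a triple bond, and C8-C6 drops to a single bond.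

B: How did the forecaster get from there to a barrier?

A: The forecaster expected the two sides to lie close to each other in energy. It thought such a ring should give up carbon monoxide only with difficulty. From there the forecaster inferred a figure for the barrier.

B: And the geometry of the saddle point?

A: The forecaster pictured a single concerted event with both bonds to C2 lengthening together. It reasoned that such a path should keep the imbalance between them small. The forecaster judged that the groups on C6 and C8 would act only indirectly. It thought chlorine would be the better stabiliser of developing radical or allylic character. The forecaster expected C4-C2, on the chlorine side, to be the longer of the two bonds.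

B: Early or late?

A: The forecaster reasoned that a step close to thermoneutral with so hard a climb should have a central transition state.

B: Then to the calculation. How high is the climb?

A: First the terms: what follows is electronic energy at ωB97M-V/def2-TZVP on geometries from B3LYP-D3(BJ)/def2-SVP in the gas phase wherever nothing else is named, with each barrier counted from the reactant at its lowest located minimum. Keeping the structures of the saddle point and of the minima on both sides as B3LYP-D3(BJ)/def2-SVP gave them, the barrier in electronic energy above the reactant at its lowest located minimum in the gas phase is 55.3 kcal/mol at B3LYP-D3(BJ)/def2-SVP, 53.9 kcal/mol at B3LYP-D3(BJ)/6-31G(d), 62.7 kcal/mol at PBE0-D3(BJ)/def2-SVP, 59.5 kcal/mol at PBE0-D3(BJ)/def2-TZVP and 57.8 kcal/mol at ωB97M-V/def2-TZVP. The blind forecast of 52.0 kcal/mol for the barrier in electronic energy above the reactant at its lowest located minimum at ωB97M-V/def2-TZVP//B3LYP-D3(BJ)/def2-SVP in the gas phase lies 5.8 kcal/mol under the calculated value.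

B: What does a surrounding medium do to that figure?

A: Going from the gas phase to the SMD (solvation model based on density) continuum model of toluene at B3LYP-D3(BJ)/def2-SVP, in electronic energy, raises the barrier, counted from the reactant at its lowest located minimum, by 3.4 kcal/mol. Going from the gas phase to the SMD (solvation model based on density) continuum model of acetonitrile at B3LYP-D3(BJ)/def2-SVP, in electronic energy, raises the barrier, counted from the reactant at its lowest located minimum, by 4.3 kcal/mol.

B: Now the geometry. What do the two bonds look like in the ring?

A: The ring starts with C4-C2 at 1.53 Å at the reactant end of the path and C5-C2 at 1.53 Å.

B: And at the saddle point?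

A: The optimised structure has C4-C2 at 2.12 Å at the transition state. The forecast of 2.25 Å for C4-C2 is 0.13 Å longer than the calculated value and counts as a hit.

B: The other bond?

A: On that side the structure has C5-C2 at 2.12 Å. The forecast of 2.15 Å for C5-C2 is 0.03 Å longer than the calculated value and counts as a hit.

B: What sort of motion connects the two sides?

A: The structure has a single imaginary frequency of 500i cm-1. In that mode, C4-C2 makes up 50% of the stretching of the two breaking bonds in the imaginary mode, and C5-C2 makes up 50% of the stretching of the two breaking bonds in the imaginary mode.

B: How far have the bonds come, then?

A: For this we need one more term: by bond order is meant the Wiberg bond order in the IAO basis, by charge the IAO charge, at B3LYP-D3(BJ)/def2-SVP. The breaking bonds appear as C4-C2 with a bond order of 0.41 at the transition state and C5-C2 with a bond order of 0.41. The ring carbons show C4-C8 with a bond order of 1.40, C6-C5 with a bond order of 1.40 and C8-C6 with a bond order of 1.36. The departing unit has C2-O7 with a bond order of 2.26.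

B: And the carbon that leaves?

A: Its charge runs from C2 with a charge of 0.40 e at the reactant end of the path to C2 with a charge of 0.21 e at the transition state.

B: How does the path run as a whole?

A: Along the path the bonds change in one stage, and along the path C5-C2 and C4-C2 change together. The structure has a synchronicity of 0.99 at the transition state. C4-C2 has covered 57% of the way to its product bond order at the transition state, and C5-C2 has covered 58% of the way to its product bond order. C5-C2 and C4-C2 are about equally far along at the transition state. On average the two breaking bonds stand at 58% of their change in bond order at the transition state. The blind forecast that the transition state would be central holds: the transition state is central.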